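`O=[N+]([O-])c1cccc([C:1]2=[CH:5][CH2:7][S:8][CH:4]=[CH:3]2)c1>>O=[N+]([O-])c1cccc(/[C:1]([CH:5]=[CH2:7])=[CH:3]/[CH:4]=[S:8])c1`

`[CH:1]1=[CH:5][CH2:7][S:8][CH:4]=[CH:3]1>>[CH:1](/[CH:5]=[CH2:7])=[CH:3]/[CH:4]=[S:8]`

One class holds both reactions shown: taken from left to right as drawn, either one is a six-electron ring opening of a 2H-thiopyran, in which the bond from sulfur to the saturated ring carbon breaks, to an open-chain thiocarbonyl compound with a cis middle double bond.

The 3-nitrophenyl member and the hydrogen member hold the same six-membered ring on the left-hand side, made of five carbons and one sulfur. Read round the ring, its atoms are C1, C5, C7, S8, C4 and C3, and C3 is bonded back to C1. C7 is the saturated ring carbon, a methylene between C5 and S8. On the right-hand side of each member stands an open chain, and read along the chain its atoms are S8, C4, C3, C1, C5 and C7, with sulfur at one end and a methylene end at the other.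

The bond changes are told once here, for the two members alike. S8-C7 breaks. C5-C1 drops to a single bond, and C3-C4 drops to a single bond. S8-C4 rises to a double bond, C7-C5 rises to a double bond, and C1-C3 rises to a double bond.

The one group that is changed stands on C1, on the left-hand side and on the right-hand side. In the 3-nitrophenyl member C1 carries a benzene ring with a nitro group at its meta position, and in the hydrogen member C1 carries a hydrogen. C1 is itself an atom whose bonds change, while the nitro group stands out on the benzene ring, away from those atoms.

Lower means further towards the negative; at 1.0 kcal/mol or less apart, two reaction energies are too close to call; neither the kind of energy nor the level changes: each number is an electronic reaction energy at B3LYP-D3(BJ)/def2-SVP; right-hand side less left-hand side, taken between the reactant and the product, each at its lowest located minimum: that is either member's reaction energy; the four numbers rest on the structures optimised in the gas phase.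

In the gas phase the reaction energy of the 3-nitrophenyl member is 15.3 kcal/mol and that of the hydrogen member 12.9 kcal/mol; the hydrogen member's reaction energy is the lower of the two, by 2.4 kcal/mol.

The reaction energies in a conductor-like polarizable continuum model of toluene are 14.6 kcal/mol (the 3-nitrophenyl member) and 12.2 kcal/mol (the hydrogen member): the hydrogen member is lower in reaction energy by 2.4 kcal/mol.

On paper, the hydrogen member's reaction forwards and the 3-nitrophenyl member's backwards add up to an exchange, whose energy is the hydrogen member's reaction energy less the 3-nitrophenyl member's.

The shifts from the gas phase to the conductor-like model of toluene are -0.7 kcal/mol (the 3-nitrophenyl member) and -0.7 kcal/mol (the hydrogen member): the difference stays at -2.4 kcal/mol, the same to the tenth.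

From 205 reactions of this class 222 pairs were formed and counted: signs aside, the median is 0.7 kcal/mol for a reaction energy's shift and 0.3 kcal/mol for a difference's change, and 0.6 kcal/mol bounds the change in eight pairs out of ten; for the 181 pairs that can be ranked in the gas phase, the ranking in the conductor-like model of toluene is the same in 177, reversed in none and too close to call in 4; this pair was itself counted.

For one more pair from the class, take the difference as it stands in the gas phase and use that value in the conductor-like model of toluene: eight pairs out of ten stay within 0.6 kcal/mol; in 177 of the 181 ranked pairs the lower member stays the same; the 0.3 kcal/mol of a difference compares with 0.7 kcal/mol for a reaction energy on its own: at least double; the 0.6 kcal/mol reflects how the differences scatter, not how accurate the continuum model is.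

In this pair the difference is the same to the tenth at both settings, within the rule's 0.6 kcal/mol; the hydrogen member stays the lower member, in the gas phase and in the conductor-like model of toluene.

How often such an estimate holds was counted on some computed cases of the class; for further cases it may hold less often.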